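Look at `C[C:3](=[O:2])[C@H:6](c1ccco1)[SiH:5](C)C>>C/[C:3]([O:2][SiH:5](C)C)=[CH:6]/c1ccco1` and start with what surrounds the reacting atoms, as drawn. What does C6 carry on the left? Four different things: a hydrogen, a furan ring, the silicon Si5 and the carbonyl carbon C3. C6 is drawn as a stereocentre. Next to it stands C3, which bears a methyl group and a double bond to O2. And the silicon? Si5 bears two methyl groups and a hydrogen, and its fourth bond runs to C6. The furan is a five-membered ring of four carbons and one oxygen, and its link to the rest of the molecule runs through the ring carbon beside that oxygen. The starting molecule, `CC(=O)[C@H](c1ccco1)[SiH](C)C`, is therefore a ketone with a silyl group and a furan ring on the same carbon, right beside the carbonyl carbon.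

Now the right-hand side, `C/[C:3](=[CH:6]/c1ccco1)[O:2][SiH:5](C)C`. Where has the silicon gone? You find it on O2, still with its two methyl groups and its hydrogen. O2 now links Si5 and C3. C3 keeps its methyl group, and a double bond joins it to C6. C6 bears the hydrogen and the furan ring, and the stereocentre of the left-hand side is gone. The product is a silyl enol ether, with its double bond drawn in one defined geometry.

The step drawn here, read from left to right, is a 1,3-shift of a silyl group from carbon to oxygen.

Which bonds have to change to get from left to right? Si5-O2 forms: this is the new bond from silicon to oxygen. Si5-C6 breaks: this is the bond that held the silicon on carbon. That makes one bond formed and one broken as drawn. In the same step C6-C3 rises to a double bond and C3-O2 drops to a single bond. What about the hydrogens? The one on C6 and the one on Si5 stay on the atoms that carry them on the left. Silicon leaves one end of the three-atom stretch C6, C3, O2 and arrives at the other end, while the furan ring and the methyl groups stay where they are drawn.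

A bond's progress is the share made of its change in Wiberg bond order from end to end of the path; the energies, electronic, in the gas phase, at B3LYP-D3(BJ)/def2-SVP, count from the minimum at the reactant end of the path. 32.9 kcal/mol is the barrier, -12.5 kcal/mol the reaction energy. At the saddle point Si5-O2 measures 2.04 Å (bond order 0.35) and Si5-C6 measures 2.30 Å (bond order 0.35). At the saddle point the two forming and breaking bonds have come 50% of their way on the mean; its class, 171 steps computed alike, has a median of 54%, with eight of ten from 52% to 55%: this step lies under the lower end of that span. These steps split at their median reaction energy, -7.8 kcal/mol: the more downhill half has its saddle points at a median of 53%, the other half at 55%: in this class the bonds have come less far at the saddle points of the more downhill steps; this step is of the more downhill half. Over 167 classes computed alike the classes' saddle points lie at a median of 26% in the most downhill third of the classes, by their median reaction energies (-107.9 kcal/mol to -35.0 kcal/mol), of 39% in the middle third and of 51% in the third at the uphill end (-7.8 kcal/mol to +38.4 kcal/mol); this step's class, at -7.8 kcal/mol, stands in the last third; for related steps textbooks know this direction, the more downhill the earlier the saddle point, as the Hammond postulate. A next step of this step's class has 2 points to allow for around the class's median: eight of ten or more of its steps keep within that; less far the more downhill that next step is.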